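`COC(=O)[C:7]1=[C:9](C(F)(F)F)[O:8][C:4](=[O:2])[C:10]1=[O:1]`

O8-C4 and C4-C10 are the bonds to watch in the reaction as drawn, `COC(=O)[C:7]1=[C:9](C(F)(F)F)[O:8][C:4](=[O:2])[C:10]1=[O:1]>>COC(=O)[C:7]([C:9](C(F)(F)F)=[O:8])=[C:10]=[O:1].[C-:4]#[O+:2]`. As drawn, from left to right, this step is a loss of carbon monoxide from a furan-2,3-dione to an alpha-oxoketene.

The left side is a single molecule, `COC(=O)[C:7]1=[C:9](C(F)(F)F)[O:8][C:4](=[O:2])[C:10]1=[O:1]`, with a five-membered ring of four carbons and one oxygen. The ring oxygen O8 is bonded to C4 and C9. C4 is a carbonyl carbon, double-bonded to O2 and bonded to C10, itself a carbonyl carbon bearing O1. C10 is bonded to C7, and C7 is double-bonded to C9. C7 carries the methyl ester group and C9 the trifluoromethyl group.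

The right side holds two molecules. One is the open-chain `COC(=O)[C:7](=[C:10]=[O:1])[C:9](=[O:8])C(F)(F)F`, in which C7 carries the ester group, is bonded to C9 and is double-bonded to C10, while C10 is double-bonded to O1; C7, C10 and O1 make up the ketene unit. C9 is a ketone carbon here, double-bonded to O8 and bearing the trifluoromethyl group. The other is carbon monoxide, `[C-:4]#[O+:2]`, made of C4 and O2, drawn with a triple bond, a formal negative charge on C4 and a formal positive charge on O2.

O8-C4 breaks, which opens the ring, and C4-C10 breaks, which sets C4 free with O2. No bond forms between atoms that were unbonded in the reactant. O8-C9 rises to a double bond, C10-C7 rises to a double bond, and C7-C9 drops to a single bond. C4-O2, drawn double on the left, is drawn triple on the right.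

The energies are electronic, in the gas phase; reaction energies are differences between the separate, relaxed molecules of the two sides; only the level of the energy changes: the geometries are those of B3LYP-D3(BJ)/def2-SVP. From B3LYP-D3(BJ)/def2-SVP to B3LYP-D3(BJ)/def2-TZVP this step's reaction energy goes from 13.5 kcal/mol to 6.7 kcal/mol; that is a shift of -6.8 kcal/mol. Within the class, over 350 counted steps, the median shift is -6.6 kcal/mol and eight of ten fall between -7.7 kcal/mol and -6.1 kcal/mol; this step, one of those counted, lies inside that span. For a further step in this class, the reaction energy at B3LYP-D3(BJ)/def2-TZVP is estimated as the one at B3LYP-D3(BJ)/def2-SVP less 6.6 kcal/mol; the margin is 1.1 kcal/mol, that span's farthest reach from its median; it is the shift's spread that the margin measures: how near either level comes to the true value is another matter. Applied to this step, the rule turns 13.5 kcal/mol into 6.9 kcal/mol (less 6.6 kcal/mol); at B3LYP-D3(BJ)/def2-TZVP the calculation gives 6.7 kcal/mol, a gap of 0.2 kcal/mol, inside the margin.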